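`C=C/[CH:6]=[CH:4]\[CH:7]=[CH:8]/[CH2:9]c1ccccn1>>C=C[CH2:6]/[CH:4]=[CH:7]\[CH:8]=[CH:9]\c1ccccn1`

`C=C/[CH:6]=[CH:4]\[CH:7]=[CH:8]/[CH2:9]C1CCC1>>C=C[CH2:6]/[CH:4]=[CH:7]\[CH:8]=[CH:9]\C1CCC1`

Taken from left to right as drawn, each of the two reactions is a [1,5]-sigmatropic hydrogen shift.

Both reactions are built on the same labelled chain, C6, C4, C7, C8, C9, and in both H9 is the atom that changes partner. On the left-hand side of the 2-pyridyl member and of the cyclobutyl member stands an open-chain triene whose saturated carbon, C9, bears H9. On the right-hand side stands an isomer of it: a diene unit running from C4 to C9, with a vinyl group on C6, now a saturated carbon that bears the former H9. H9-C6 forms and H9-C9 breaks. C9-C8 rises to a double bond, and so does C7-C4. C8-C7 drops to a single bond, and so does C4-C6. The one group that is changed stands on C9, an atom whose bonds change, on each side: a 2-pyridyl group in the 2-pyridyl member, a cyclobutyl group in the cyclobutyl member. On the left-hand side it is attached to the saturated carbon, on the right-hand side to one end of the double bond to C8. The 2-pyridyl group is a six-membered ring holding one nitrogen atom, joined through the ring carbon next to that nitrogen; the cyclobutyl group is a four-membered ring of carbon atoms.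

For both members the reaction energy is taken between the reactant and the product, each at its lowest located minimum, right-hand side less left-hand side; the four numbers rest on the structures optimised in the gas phase; neither the kind of energy nor the level changes: each number is an electronic reaction energy at B3LYP-D3(BJ)/def2-SVP; lower means more negative or less positive, and a lower member is named only where the two differ by more than 1.0 kcal/mol. The 2-pyridyl member has a reaction energy of -0.1 kcal/mol in the gas phase, the cyclobutyl member one of 4.9 kcal/mol: the 2-pyridyl member is lower in reaction energy by 5.0 kcal/mol. The reaction energies in a conductor-like polarizable continuum model of acetonitrile are 0.0 kcal/mol (the 2-pyridyl member) and 5.0 kcal/mol (the cyclobutyl member), so that the 2-pyridyl member lies 5.0 kcal/mol lower. The cyclobutyl member's reaction energy less the 2-pyridyl member's equals the energy of an exchange on paper, in which the cyclobutyl member's reaction runs forwards and the 2-pyridyl member's backwards. From the gas phase to the conductor-like model of acetonitrile, +0.1 kcal/mol is the shift of the 2-pyridyl member's reaction energy and +0.1 kcal/mol that of the cyclobutyl member's: the difference stays at +5.0 kcal/mol, the same to the tenth. For 206 counted pairs from 137 reactions of the class, one reaction energy shifts by 0.3 kcal/mol and a pair's difference by 0.3 kcal/mol (median sizes); in eight pairs out of ten the difference changes by 0.8 kcal/mol at most; a lower member is named in the gas phase in 120 pairs; in the conductor-like model of acetonitrile that member stays lower in 91, gives way in none, and the call is too close in 29; this pair was itself counted for the class. In the case of one more pair from this class, no correction is applied: the difference in the gas phase is taken over in the conductor-like model of acetonitrile, and eight times out of ten that misses by 0.8 kcal/mol or less; the lower member stays the lower in 91 of 120 pairs that can be ranked; in this class one reaction energy alone shifts no more than a difference changes: 0.3 kcal/mol against 0.3 kcal/mol in the median; agreement between the two settings is counted; the accuracy of the continuum model is a separate matter. In this pair the difference is the same to the tenth at both settings, within the rule's 0.8 kcal/mol; the ranking is the same both times: the 2-pyridyl member lies lower in the gas phase and in the conductor-like model of acetonitrile.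

How often such an estimate holds was counted on some computed cases of the class; for further cases it may hold less often.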